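I start at the reactant end of the path, with the five-membered ring closed. The step as drawn is `c1ccc(O[C:1]2=[CH:8][C:2](=[O:6])[C:9](=[O:3])[O:5]2)cc1>>c1ccc(O[C:1]([CH:8]=[C:2]=[O:6])=[O:5])cc1.[C-:9]#[O+:3]`. The step drawn here, read from left to right, is a loss of carbon monoxide from a furan-2,3-dione to an alpha-oxoketene.

I read the left side atom by atom. The ring holds C1, C8, C2, C9 and O5. C1 carries the phenoxy group and is double-bonded to C8. C8 carries the ring's only hydrogen. C2 is a ketone carbon with O6 on it. C9 is a second carbonyl carbon with O3 on it, and it closes the ring through O5. Now the right side. C9 and O3 stand alone there as carbon monoxide. So C9 has to leave the ring, and O3 goes with it. Two bonds break: O5-C9 and C9-C2.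

I check the fragment that stays. The chain runs from the phenoxy group through C1 to C8, C2 and O6. O5 stays on C1. O5-C1 rises to a double bond. C8-C1 drops to a single bond. C2-C8 rises to a double bond. C2 now has double bonds to both C8 and O6, and that is the ketene end. In the fragment that leaves, C9-O3 rises to a triple bond. Good, the atoms all have a place.

What stays open is the path itself, and I take it in order. I need two conventions for that. Bond orders are Wiberg bond orders in the IAO basis. Barriers are counted from the minimum at the reactant end of the path; unless something else is named they are given in electronic energy, in the gas phase, at B3LYP-D3(BJ)/def2-SVP.

I take the two breaking bonds, O5-C9 and C9-C2, as my gauge. At 26% of the stretch of the path in which the bonds change the electronic energy at B3LYP-D3(BJ)/def2-SVP in the gas phase is 13.8 kcal/mol above the minimum at the reactant end of the path, with O5-C9 at 1.89 Å (bond order 0.41), C9-C2 at 1.69 Å (0.74).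

I go on along the path. Where does the transition state lie? The transition state lies at 46% of the stretch of the path in which the bonds change. How high does it stand? The calculation gives a barrier in electronic energy above the minimum at the reactant end of the path at B3LYP-D3(BJ)/def2-SVP in the gas phase that comes to 17.6 kcal/mol. Beside it stands a barrier in electronic energy above the minimum at the reactant end of the path at ωB97M-V/def2-TZVP//B3LYP-D3(BJ)/def2-SVP in the gas phase that comes to 17.2 kcal/mol.

How far have the two breaking bonds come there? The two breaking bonds have made 62% of their change in bond order at the transition state, on average: by that measure (under 40% early, over 60% late) it is late; where it lies on the way, in per cent of the stretch, is another measure. And do O5-C9 and C9-C2 change together or one after the other? Along the path C9-C2 lags behind O5-C9. Along the path the bonds change in one stage. Where does each of them reach its midpoint? O5-C9 is half changed at 22% of the stretch of the path in which the bonds change, and C9-C2 is half changed at 47% of that stretch.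

Now I turn to C9 and its bonds to O5 and C2. At 73% of the stretch of the path in which the bonds change the electronic energy at B3LYP-D3(BJ)/def2-SVP in the gas phase is 13.9 kcal/mol above the minimum at the reactant end of the path, with O5-C9 at 2.32 Å (bond order 0.11), C9-C2 at 2.34 Å (0.15). At 73% of that stretch the path is not yet at its end: the energy there lies 7.5 kcal/mol above the minimum at the product end of the path. The step comes out with a 6.4 kcal/mol reaction energy in electronic energy between the minima at the two ends of the path at B3LYP-D3(BJ)/def2-SVP in the gas phase.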